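`Fc1c(F)c(F)c([N:1]=[N+:5]=[N-:4])c(F)c1F.C[C:7](C)=[CH:6][N+](=O)[O-]`

I look at the ring of reacting atoms at the saddle point: five atoms, N1, N5, N4, C6 and C7. I write the step out in full: `Fc1c(F)c(F)c([N:1]=[N+:5]=[N-:4])c(F)c1F.C[C:7](C)=[CH:6][N+](=O)[O-]>>C[C:7]1(C)[N:1](c2c(F)c(F)c(F)c(F)c2F)[N:5]=[N:4][C@H:6]1[N+](=O)[O-]`.

Now I read the structures. N1 carries the benzene ring with its five fluorines. N5 stands in the middle of the azide chain, and N4 is its end atom. On the other partner, C7 carries two methyl groups. C6 carries the nitro group and one hydrogen. C7 and C6 are joined by a double bond.

I go to the right side of the arrow. N1-C7 forms. N4-C6 forms. That makes two bonds that form. C7-C6 drops to a single bond. N1-N5 drops to a single bond. The product holds N1, N5, N4, C6 and C7 in a ring of five atoms, with the nitro group still on C6 and both methyl groups still on C7.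

As drawn, from left to right, this step is a 1,3-dipolar cycloaddition of an azide to an alkene.

I settle the structures next. The saddle point and the minima on both sides were optimised at B3LYP-D3(BJ)/def2-SVP. Each other level is a single point on those structures. Two things are open. What does each level do to the barrier? How high is that barrier at each level?

The level is B3LYP-D3(BJ)/def2-SVP in the gas phase, the energies are given in electronic energy and a barrier is counted from the separated molecules, unless something else is named.

I take the shifts one level at a time. I begin with the first single point. With B3LYP-D3(BJ)/def2-SVP as the reference, B3LYP/6-31G(d)//B3LYP-D3(BJ)/def2-SVP gives a barrier, counted from the separated molecules, that is 8.9 kcal/mol higher, in electronic energy in the gas phase. I note that and move to the second. With B3LYP-D3(BJ)/def2-SVP as the reference, B3LYP/def2-SVP//B3LYP-D3(BJ)/def2-SVP gives a barrier, counted from the separated molecules, that is 10.3 kcal/mol higher, in electronic energy in the gas phase. One single point remains. With B3LYP-D3(BJ)/def2-SVP as the reference, M06-2X/6-311+G(d,p)//B3LYP-D3(BJ)/def2-SVP gives a barrier, counted from the separated molecules, that is 4.2 kcal/mol higher, in electronic energy in the gas phase.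

Now I want the barriers themselves, in that same order of levels. Keeping the structures of the saddle point and of the minima on both sides as B3LYP-D3(BJ)/def2-SVP gave them, the barrier in electronic energy above the separated molecules in the gas phase is 11.6 kcal/mol at B3LYP-D3(BJ)/def2-SVP, 20.5 kcal/mol at B3LYP/6-31G(d), 21.9 kcal/mol at B3LYP/def2-SVP and 15.8 kcal/mol at M06-2X/6-311+G(d,p).

I turn to the two ends of the step. How far do the separated reactants and the separated product lie apart? I begin at the level of the geometry, which has a reaction energy of -23.6 kcal/mol between the separate, relaxed molecules of the two sides, in electronic energy at B3LYP-D3(BJ)/def2-SVP in the gas phase. The first single point comes out with a reaction energy of -14.5 kcal/mol between the separate, relaxed molecules of the two sides, in electronic energy at B3LYP/6-31G(d)//B3LYP-D3(BJ)/def2-SVP in the gas phase. The second brings a reaction energy of -13.4 kcal/mol between the separate, relaxed molecules of the two sides, in electronic energy at B3LYP/def2-SVP//B3LYP-D3(BJ)/def2-SVP in the gas phase. I close with a reaction energy of -28.3 kcal/mol between the separate, relaxed molecules of the two sides, in electronic energy at M06-2X/6-311+G(d,p)//B3LYP-D3(BJ)/def2-SVP in the gas phase.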